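Question: for the step `C[Si](C)(C)[c:6]1[cH:5][cH:7]o[cH:3]1.FC[CH:9]=[O:1]>>C[Si](C)(C)[C:6]1=[CH:5][C@H:7]2O[C@@H:3]1[C@H:9](CF)[O:1]2`, which bonds change, what does the transition state look like, and how high is the barrier?

Answer: two new bonds have to form, C3-C9 and C7-O1. The drawing shows no bond broken outright. C9-O1 drops to a single bond, C3-C6 and C5-C7 each drop to a single bond, and C6-C5 rises to a double bond. As drawn, from left to right, this step is a hetero-Diels-Alder reaction of a diene with a heterodienophile. Partner A is `C[Si](C)(C)[c:6]1[cH:5][cH:7]o[cH:3]1`, which bears C3, C5, C6 and C7, and partner B is `[O:1]=[CH:9]CF`, which bears O1 and C9. In partner A an oxygen links C3 and C7, and the trimethylsilyl group sits on C6, between C3 and C5. In partner B the fluoromethyl group sits on C9, the carbon that has to bond to C3.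

Three things remain open. How far has each new bond come at the transition state, which partner gives electrons, and what does it cost to bend each partner into shape? Throughout, by bond order is meant the Wiberg bond order in the IAO basis, by charge the IAO charge, at B3LYP-D3(BJ)/def2-SVP.

The reacting atoms C3, C6, C5, C7, O1 and C9 form a ring of six atoms at the transition state, which is exo. The optimised structure has 1.82 Å for C3-C9 and 2.04 Å for C7-O1 at the transition state. The product end of the path has a C3-C9 distance of 1.56 Å at the product end of the path and a C7-O1 distance of 1.45 Å. In terms of bonding, the saddle point carries a bond order of 0.62 for C3-C9 at the transition state and a bond order of 0.36 for C7-O1. C3-C9 has covered 66% of the way to its product bond order, and C7-O1 has covered 40% of the way to its product bond order. C3-C9 is further along than C7-O1 at the transition state. On average the two forming bonds stand at 53% of their change in bond order at the transition state, and the transition state is central.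

What has become of the bonds already present? Within partner A the structure has a bond order of 1.59 for C6-C5 at the transition state, a bond order of 1.16 for C3-C6 and a bond order of 1.25 for C5-C7. Within partner B it has a bond order of 1.32 for C9-O1.

How many stages does the path have? The path runs in one stage. The saddle point has a single imaginary frequency of 465i cm-1, and of the stretching of the two forming bonds in the imaginary mode, C3-C9 makes up 55%.

Which way does charge move between the two molecules? Partner A has given up 0.32 e of charge at the transition state, and partner B has taken up 0.32 e of charge at the transition state. On the orbital side, the gap from the HOMO of partner B to the LUMO of partner A at B3LYP-D3(BJ)/def2-SVP, 7.7 eV, is larger than the gap from the HOMO of partner A to the LUMO of partner B at B3LYP-D3(BJ)/def2-SVP, 5.0 eV.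

Now the energies. Unless something else is named, barriers are counted from the separated molecules and given in electronic energy, in the gas phase, at ωB97M-V/def2-TZVP//B3LYP-D3(BJ)/def2-SVP. How high is the climb? The calculation gives a barrier of 20.2 kcal/mol at ωB97M-V/def2-TZVP//B3LYP-D3(BJ)/def2-SVP in the gas phase, in electronic energy, above the separated molecules.

What does the bending of each partner cost? The electronic distortion energy of partner A at B3LYP-D3(BJ)/def2-SVP in the gas phase, 28.8 kcal/mol, is larger than that of partner B, 21.4 kcal/mol. Against this cost stands the attraction of the two bent partners: the 28.8 kcal/mol of electronic energy to distort partner A, the 21.4 kcal/mol of electronic energy to distort partner B and the electronic interaction energy of -33.0 kcal/mol between them add up to the barrier of 17.2 kcal/mol in electronic energy above the separated molecules at B3LYP-D3(BJ)/def2-SVP in the gas phase.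

Where does the step end? The two sides are separated by a reaction energy of -2.9 kcal/mol at ωB97M-V/def2-TZVP//B3LYP-D3(BJ)/def2-SVP in the gas phase, in electronic energy, between the separate, relaxed molecules of the two sides.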